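Consider `CS(=O)(=O)[N:4]=[N+:5]=[N-:8].CC(C)[C:1]#[CH:9]>>CC(C)[c:1]1[n:8][n:5][n:4](S(C)(=O)=O)[cH:9]1`: two new bonds have to be made, N4-C9 and N8-C1, and the drawing marks no bond as broken outright. The reactants are `CS(=O)(=O)[N:4]=[N+:5]=[N-:8]` and `[CH:9]#[C:1]C(C)C`. Their atoms are easily placed: C1 bears the isopropyl group, C9 bears hydrogen, N8 is the terminal nitrogen of the chain, and N4 is the nitrogen bonded to sulfur. The new bonds join the chain N4, N5, N8 to the carbon pair C9 and C1, so a ring of five atoms closes in the product `CC(C)c1cn(S(C)(=O)=O)nn1`.

The second case is `CS(=O)(=O)[N:4]=[N+:5]=[N-:8].COB(OC)[C:1]#[CH:9]>>COB(OC)[c:1]1[n:8][n:5][n:4](S(C)(=O)=O)[cH:9]1`, where the partner is `[CH:9]#[C:1]B(OC)OC`. The dimethoxyboryl group takes the place of the isopropyl group on C1, and nothing else in the drawing differs. The exchanged group therefore stands on an atom that gains a bond, and C9 is its immediate neighbour. How high is the barrier in each member? Does the exchange touch N8-C1 alone, or N4-C9 as well? Where does each step end?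

Energies come next, on one convention: unless the sentence names something else, read every energy as electronic energy at ωB97M-V/def2-TZVP on geometries from B3LYP-D3(BJ)/def2-SVP in the gas phase and every barrier as measured from the separated molecules. The calculation finds that going from the dimethoxyboryl member to the isopropyl member raises the barrier in electronic energy above the separated molecules at ωB97M-V/def2-TZVP//B3LYP-D3(BJ)/def2-SVP in the gas phase by 2.0 kcal/mol, from 17.4 kcal/mol to 19.4 kcal/mol.

The group stands on C1. The bond to ask about next is N8-C1. In the optimised structures, N8-C1 at the transition state of the dimethoxyboryl member, 2.25 Å, is longer than that bond at the transition state of the isopropyl member, 2.19 Å. Then comes the new bond at the neighbouring carbon, where the computed geometries have it that N4-C9 at the transition state of the dimethoxyboryl member, 2.08 Å, is shorter than that bond at the transition state of the isopropyl member, 2.19 Å.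

Each member can also be read on its own. In the structure with boron on C1, N4-C9 at the transition state of the dimethoxyboryl member, 2.08 Å, is shorter than N8-C1, 2.25 Å. In the structure with the isopropyl group on C1, N4-C9 at the transition state of the isopropyl member, 2.19 Å, and N8-C1, 2.19 Å, are about the same.

Distances are one measure of progress, and bond orders are another: by bond order is meant the Wiberg bond order in the IAO basis, at B3LYP-D3(BJ)/def2-SVP. On that measure, N4-C9 and N8-C1 are about equally far along at the transition state of the dimethoxyboryl member, and N8-C1 and N4-C9 are about equally far along at the transition state of the isopropyl member. Side by side, the two members are about the same in the share of its change in bond order that N4-C9 has made and the share of its change in bond order that N8-C1 has made, all at the transition state. As for the place of the saddle point on the path, the transition state is early in both members.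

The step ends with the ring closed, and for that end point the reaction energy in electronic energy between the separate, relaxed molecules of the two sides at ωB97M-V/def2-TZVP//B3LYP-D3(BJ)/def2-SVP in the gas phase for the isopropyl member, -66.7 kcal/mol, is lower than that for the dimethoxyboryl member, -63.6 kcal/mol. A second pair of barriers stands beside the first, from the method used for the geometries: the barrier in electronic energy above the separated molecules at B3LYP-D3(BJ)/def2-SVP in the gas phase for the dimethoxyboryl member, 11.2 kcal/mol, is lower than that for the isopropyl member, 13.5 kcal/mol.

Does the N8-C1 distance at the transition state go along with the barrier here?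

In this pair the lower barrier in electronic energy above the separated molecules at ωB97M-V/def2-TZVP//B3LYP-D3(BJ)/def2-SVP in the gas phase goes with the longer N8-C1 distance at the transition state.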